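Question: for the step `[H]/[N:4]=[C:9](\[C:3]#C)[CH:6]=[C:7](N)N>>C#[C:3][C:7](N)(N)[CH:6]=[C:9]=[NH:4]`, how high is the barrier at each level applied to it, and how does each number stand against the level at which the structures were optimised?

Answer. One bond has to be made, C7-C3, and one has to be broken, C9-C3. In the reactant `[H]/[N:4]=[C:9](\[C:3]#C)[CH:6]=[C:7](N)N` the ethynyl carbon C3 is attached to the imine carbon C9, which also carries the nitrogen N4 and the vinylic carbon C6. C6 in turn is doubly bonded to C7, the carbon that bears the two amino groups. In the product `C#[C:3][C:7](N)(N)[CH:6]=[C:9]=[NH:4]` the ethynyl group stands on C7. The ethynyl group thus moves from one end of the chain C9, C6, C7 to the other end. Two bonds of the chain answer to this move. C7-C6 drops to a single bond, and C9-C6 rises to a double bond. C9 is then doubly bonded on both sides, to C6 and to N4, and C7 holds four single bonds. At the saddle point the atoms C3, C9, C6 and C7 form a ring of four, and N4 lies outside that ring.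

The structures say which bonds change; they do not say what the move costs. How high is the barrier, and what energy separates the two minima? An energy needs a convention, and here it is this: barriers are counted from the minimum at the reactant end of the path; unless something else is named they are given in electronic energy, in the gas phase, at B3LYP-D3(BJ)/def2-SVP.

For the climb to the saddle point the optimisation level yields a barrier in electronic energy above the minimum at the reactant end of the path at B3LYP-D3(BJ)/def2-SVP in the gas phase that comes to 70.9 kcal/mol. The product end of the same path lies at a reaction energy of 31.2 kcal/mol in electronic energy between the minima at the two ends of the path at B3LYP-D3(BJ)/def2-SVP in the gas phase.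

What part does the dispersion term play in this barrier? With that term left out, the single points give a barrier in electronic energy above the minimum at the reactant end of the path at B3LYP/def2-SVP//B3LYP-D3(BJ)/def2-SVP in the gas phase that comes to 71.7 kcal/mol. Set against the optimisation level, at B3LYP-D3(BJ)/def2-SVP, in electronic energy, the D3(BJ) dispersion term moves the barrier, counted from the minimum at the reactant end of the path, by 0.8 kcal/mol, which counts as about the same. The two minima are then separated by a reaction energy of 31.3 kcal/mol in electronic energy between the minima at the two ends of the path at B3LYP/def2-SVP//B3LYP-D3(BJ)/def2-SVP in the gas phase.

What comes out at the remaining level, which has another functional and another basis set? The single points there return a barrier in electronic energy above the minimum at the reactant end of the path at M06-2X/def2-TZVP//B3LYP-D3(BJ)/def2-SVP in the gas phase that comes to 72.9 kcal/mol. Between the two minima the calculation finds a reaction energy of 25.8 kcal/mol in electronic energy between the minima at the two ends of the path at M06-2X/def2-TZVP//B3LYP-D3(BJ)/def2-SVP in the gas phase. As for the shift of the barrier, in electronic energy in the gas phase, the change from B3LYP-D3(BJ)/def2-SVP to M06-2X/def2-TZVP//B3LYP-D3(BJ)/def2-SVP raises the barrier, counted from the minimum at the reactant end of the path, by 2.1 kcal/mol.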